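On seeing `C#C[C@H](C)CC` set beside `C=C` and `C=C=CC`, the forecaster thought of a retro-ene fragmentation. It pictured the six reacting atoms as a cyclic array in which the terminal alkyne carbon would accept a hydrogen from the methyl carbon of the ethyl group. The labelled reaction is `C[C@@H:2]([C:1]#[CH:6])[CH2:7][CH3:4]>>[CH2:4]=[CH2:7].C[CH:2]=[C:1]=[CH2:6]`. Read off the drawn structures, C6-H4 forms, while C4-H4 breaks and C7-C2 breaks. C4-C7 rises to a double bond, and C2-C1 rises to a double bond. The triple bond drawn in the reactant between the two alkyne carbons is drawn as a double bond in the allene.

For the barrier, the forecaster reasoned from the two sides of the step. It expected the fragmentation to cost energy, because a carbon-carbon single bond would be traded for one new pi bond and the alkyne would give way to a cumulated diene. The forecaster judged that the reverse addition to an unactivated alkene should need a barrier of its own, and that the forward barrier should be the two amounts combined. The forecaster argued that bending the linear alkyne toward the hydrogen should add to the cost. It thought that an unactivated primary carbon-hydrogen bond, with no heteroatom nearby, should be a reluctant donor. The methyl group on C2 was expected to help only slightly. The forecaster assumed that the functional would give rather high barriers for steps of this kind.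

For the geometry, the forecaster reasoned that a hydrogen exchanged between two carbons should sit near the midpoint. Because it expected the step to cost energy, it guessed that the saddle point would be shifted toward the products, so that H4 should stand closer to C6 than to C4. The forecaster concluded that the transition state would be late.

The data set of Grambow, Pattanaik and Green gives the saddle point and the energies at ωB97X-D3/def2-TZVP: electronic energies in the gas phase, each side as the set optimised it, the molecules of a side together as one complex. Ours, at B3LYP-D3(BJ)/def2-SVP on the set's geometries, are the bond orders (Wiberg, IAO basis), the IAO charges and any energy named at that level. The set checked that the motion of the imaginary mode fits the bonds that change, and it reports no path followed down from the saddle point.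

The geometry of the six-membered ring of reacting atoms comes before the energies. For the new bond to hydrogen, the optimised saddle point has C6-H4 at 1.29 Å at the transition state, against C6-H4 at 1.08 Å in the products' complex. The blind forecast of 1.33 Å for C6-H4 at the transition state came out 0.04 Å too long, which counts as a hit. The bond that gives up the hydrogen appears with C4-H4 at 1.09 Å in the reactant and with C4-H4 at 1.45 Å at the transition state. On this second distance: the forecast of 1.44 Å for C4-H4 came out 0.01 Å too short, which counts as a hit. Setting the two side by side, C6-H4 at the transition state, 1.29 Å, is shorter than C4-H4, 1.45 Å. The carbon-carbon bond that breaks is found with C7-C2 at 1.54 Å in the reactant and C7-C2 at 2.10 Å at the transition state.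

The bond orders address how far each change stands in the one picture at the saddle point. The analysis assigns a bond order of 0.52 for C6-H4, a bond order of 0.39 for C4-H4 and a bond order of 0.45 for C7-C2. The three bonds that only change their order show a bond order of 1.46 for C4-C7, a bond order of 1.48 for C2-C1 and a bond order of 2.27 for C1-C6. Expressed as shares, C6-H4 stands at 56% of its change in bond order, C4-H4 stands at 59% of its change in bond order, and C7-C2 stands at 55% of its change in bond order. On average the three forming and breaking bonds stand at 57% of their change in bond order. At the transition state, C6-H4, C4-H4 and C7-C2 are about equally far along, and the same analysis returns a synchronicity of 0.98 at the transition state. As to where the saddle point stands between the two sides, the blind forecast that the transition state would be late does not hold: this is a central transition state.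

The charges on the transferred hydrogen are 0.14 e on H4 in the reactant and 0.16 e on H4 at the transition state. Its acceptor carbon carries -0.25 e on C6 in the reactant and -0.30 e on C6 at the transition state.

The energies remain. Between the two sides the calculation finds a reaction energy of 23.7 kcal/mol. The way back has a reverse barrier above the products' complex that comes to 38.5 kcal/mol. In the forward direction the data set has a barrier of 62.2 kcal/mol above the reactant. The blind forecast of 68.0 kcal/mol for the barrier came out 5.8 kcal/mol too high.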